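In `CC[C:6](=[O:8])/[CH:1]=[C:9](/C)[O:5][C:2](=O)C1CC1>>CC/[C:6]([O:8][C:2](=O)C1CC1)=[CH:1]/[C:9](C)=[O:5]`, the bond O8-C2 forms and the bond O5-C2 breaks, which carries the acyl carbon C2 from one oxygen to the other. The reactant is an enol ester built on the chain C6, C1, C9. At one end of that chain stands C6, a ketone carbon that bears an ethyl group and the doubly bonded O8. The middle atom C1 bears a single hydrogen and is doubly bonded to C9. At the other end, C9 bears a methyl group and the ester oxygen O5. The migrating acyl group consists of C2 with its own doubly bonded oxygen and a cyclopropyl ring, joined to C2 through one ring carbon. As the acyl group moves, the double bonds shift along the chain: C6-C1 rises to a double bond, C9-O5 rises to a double bond, O8-C6 drops to a single bond and C1-C9 drops to a single bond. In the product, O8 is the ester oxygen on C6, now an enol carbon, and C9 is a ketone carbon whose oxygen is O5.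

Of this reaction's class 38 reactions are computed by us and summarised on a card (the numbers of one class's reactions, counted together); each is, as drawn, a 1,5-shift of an acyl group between the two oxygens of an enol ester of a 1,3-dicarbonyl compound; without exception they start from an enol formate, acetate or other ester formed at the acetyl group of a 1,3-diketone, or an enol acetate formed at the formyl group of a 3-oxoaldehyde; they have 9 to 13 non-hydrogen atoms in all. The level is ωB97M-V/def2-TZVP//B3LYP-D3(BJ)/def2-SVP in the gas phase, the energies are electronic, and a barrier counts from the minimum at the reactant end of the path. With 14.3 kcal/mol as their median, eight of ten of the card's barriers fall between 11.6 kcal/mol and 15.7 kcal/mol. On its own members, one left out at a time, the card's estimate errs by 1.5 kcal/mol on the mean and stays within two kcal/mol for 71% of them. This reaction's own estimate, made without it, is 14.3 kcal/mol. This reaction's calculated barrier is 15.5 kcal/mol. This reaction's barrier falls inside the span of eight of ten of the card's barriers. Estimate and calculation lie 1.2 kcal/mol apart, the estimate too low; on the mean the card errs by 1.5 kcal/mol, so this miss is about as large. At the saddle point, in eight of ten of the card's reactions O8-C2 measures between 1.67 Å and 1.77 Å; the card's estimate is 1.74 Å, the calculated length 1.72 Å; in eight of ten of the card's reactions O5-C2 measures between 1.67 Å and 1.78 Å; the card's estimate is 1.74 Å, the calculated length 1.72 Å.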